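`CC/[CH:1]=[N+:9](/C)[O-:6].CS(=O)(=O)/[CH:3]=[CH:4]/C`

I start with the groups on the atoms that react. C1 carries an ethyl group and one hydrogen, and a double bond joins it to N9. N9 carries a methyl group and O6, with a positive formal charge on N9 and a negative one on O6. In the other molecule a double bond joins C3 and C4. C3 carries a methylsulfonyl group and one hydrogen. C4 carries a methyl group and one hydrogen.

Now I write the step down: `CC/[CH:1]=[N+:9](/C)[O-:6].CS(=O)(=O)/[CH:3]=[CH:4]/C>>CC[C@@H:1]1[N:9](C)[O:6][C@@H:4](C)[C@@H:3]1S(C)(=O)=O`. I check the product. Two bonds form, C1-C3 and O6-C4. C1-N9 drops to a single bond. C3-C4 drops to a single bond. The chain of C1, N9 and O6 meets the pair C3 and C4, so a ring closes, and I count five atoms in it. The step drawn here, read from left to right, is a 1,3-dipolar cycloaddition of a nitrone to an alkene. The transition state on this path is exo.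

The drawing gives me no energy. Three questions stay open. How high is the barrier? What is the reaction energy? How far do these numbers differ from one level of theory to another?

The saddle point and the minima on both sides were optimised at B3LYP-D3(BJ)/def2-SVP. Every other level here is a single point on those geometries. I fix the terms now: here the level is B3LYP-D3(BJ)/def2-SVP in the gas phase, energies are told in electronic energy and a barrier is measured from the separated molecules, save where something else is named. I begin with the geometry's own numbers. The calculation has a barrier of 2.3 kcal/mol in electronic energy above the separated molecules at B3LYP-D3(BJ)/def2-SVP in the gas phase. For the whole step I note a reaction energy of -31.8 kcal/mol in electronic energy between the separate, relaxed molecules of the two sides at B3LYP-D3(BJ)/def2-SVP in the gas phase.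

I take the other levels one by one. Here I read a barrier of 15.9 kcal/mol in electronic energy above the separated molecules at B3LYP/6-31G(d)//B3LYP-D3(BJ)/def2-SVP in the gas phase. With B3LYP-D3(BJ)/def2-SVP as the reference, B3LYP/6-31G(d)//B3LYP-D3(BJ)/def2-SVP gives a barrier, counted from the separated molecules, that is 13.6 kcal/mol higher, in electronic energy in the gas phase. The whole step stands at a reaction energy of -19.1 kcal/mol in electronic energy between the separate, relaxed molecules of the two sides at B3LYP/6-31G(d)//B3LYP-D3(BJ)/def2-SVP in the gas phase.

The saddle point now carries a barrier of 7.8 kcal/mol in electronic energy above the separated molecules at M06-2X/6-311+G(d,p)//B3LYP-D3(BJ)/def2-SVP in the gas phase. With B3LYP-D3(BJ)/def2-SVP as the reference, M06-2X/6-311+G(d,p)//B3LYP-D3(BJ)/def2-SVP gives a barrier, counted from the separated molecules, that is 5.5 kcal/mol higher, in electronic energy in the gas phase. The two sides of the step give a reaction energy of -34.0 kcal/mol in electronic energy between the separate, relaxed molecules of the two sides at M06-2X/6-311+G(d,p)//B3LYP-D3(BJ)/def2-SVP in the gas phase.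

The calculation returns a barrier of 13.5 kcal/mol in electronic energy above the separated molecules at ωB97X-D/def2-TZVP//B3LYP-D3(BJ)/def2-SVP in the gas phase. With B3LYP-D3(BJ)/def2-SVP as the reference, ωB97X-D/def2-TZVP//B3LYP-D3(BJ)/def2-SVP gives a barrier, counted from the separated molecules, that is 11.2 kcal/mol higher, in electronic energy in the gas phase. For the whole step I write a reaction energy of -27.8 kcal/mol in electronic energy between the separate, relaxed molecules of the two sides at ωB97X-D/def2-TZVP//B3LYP-D3(BJ)/def2-SVP in the gas phase.

I note a reaction energy of -38.0 kcal/mol in electronic energy between the separate, relaxed molecules of the two sides at PBE0-D3(BJ)/def2-SVP//B3LYP-D3(BJ)/def2-SVP in the gas phase. With B3LYP-D3(BJ)/def2-SVP as the reference, PBE0-D3(BJ)/def2-SVP//B3LYP-D3(BJ)/def2-SVP moves the barrier, counted from the separated molecules, by no more than 0.8 kcal/mol, in electronic energy in the gas phase: the two values count as about the same. Two starting points open here. I take a barrier of 1.5 kcal/mol in electronic energy above the separated molecules at PBE0-D3(BJ)/def2-SVP//B3LYP-D3(BJ)/def2-SVP in the gas phase, and next to it a barrier of 15.5 kcal/mol in electronic energy above the complex of the two partners at PBE0-D3(BJ)/def2-SVP//B3LYP-D3(BJ)/def2-SVP in the gas phase. Keep basis-set superposition in mind: with a double-zeta basis, partners that sit close use each other's basis functions, so the complex and the saddle point both come out a few kcal/mol too low relative to the separated molecules.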